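`C[C:2]#[N+:8][CH2-:6].COC(=O)[C:5]#[N:4]`

Look first at what the reacting atoms carry: C2 of the ylide bears a methyl group, its other end C6 is a plain methylene, C5 of the nitrile bears a methyl ester group, and N4 bears nothing beyond its bond to C5: `C[C:2]#[N+:8][CH2-:6].COC(=O)[C:5]#[N:4]>>COC(=O)[C:5]1=[N:4][CH2:6][N:8]=[C:2]1C`.

The step drawn here, read from left to right, is a 1,3-dipolar cycloaddition of a nitrile ylide to a nitrile.

On the left, the ylide has a reacting chain of C2, N8 and C6, with a formal plus charge on N8 and a formal minus charge on C6. The other molecule is neutral: C5 is the carbon of its cyano group, tied directly to the ester carbonyl carbon, and N4 is the cyano nitrogen at the end of the chain. On the right stands one neutral molecule, a five-membered ring with two nitrogens in it. The new bonds are C2-C5, between the methyl-bearing carbon of the ylide and the cyano carbon, and C6-N4, between the methylene end and the cyano nitrogen. No bond breaks. C5-N4, a triple bond in the nitrile, is drawn as a double bond in the product, and the carbon-nitrogen triple bond of the ylide is also drawn double there. C6, a methylene between N4 and N8 in the product, is the one ring carbon with no double bond.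

Reaction energies are differences between the separate, relaxed molecules of the two sides; all energies are electronic energies in the gas phase; only the level of the energy changes: the geometries are those of B3LYP-D3(BJ)/def2-SVP.

From B3LYP-D3(BJ)/def2-SVP to ωB97M-V/def2-TZVP this step's reaction energy goes from -69.3 kcal/mol to -72.9 kcal/mol; that is a shift of -3.6 kcal/mol.

Among the 39 steps counted for this class, the same change of level shifts the reaction energy by -2.9 kcal/mol in the median, by -3.7 kcal/mol to -2.3 kcal/mol in eight of ten; this step is among those counted and lies inside that span.

For a further step in this class, the reaction energy at ωB97M-V/def2-TZVP is estimated as the one at B3LYP-D3(BJ)/def2-SVP less 2.9 kcal/mol, with a margin of 0.8 kcal/mol, as far as that span reaches from the median; the margin tells how well the one level can stand in for the other in this class, not how accurate either is.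

Applied to this step, the rule turns -69.3 kcal/mol into -72.2 kcal/mol (less 2.9 kcal/mol); the calculation at ωB97M-V/def2-TZVP has -72.9 kcal/mol; 0.7 kcal/mol apart, inside the margin.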